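`CC[C@:4](CC(=O)C(F)(F)F)([CH2:1]C)[S@@:2](C)=[O:9]`

Three bonds have to be made or broken, H1-O9, H1-C1 and C4-S2, in this reaction: `CC[C@:4](CC(=O)C(F)(F)F)([CH2:1]C)[S@@:2](C)=[O:9]>>CC/[C:4](CC(=O)C(F)(F)F)=[CH:1]/C.C[S:2][OH:9]`. The step drawn here, read from left to right, is a sulfoxide syn elimination. The reactant is a single molecule, a sulfoxide. S2 carries a methyl group and O9, and its third bond runs to C4. C4 carries no hydrogen. Its four partners are S2, C1, an ethyl group and a methylene carbon joined to a ketone whose carbonyl carbon bears a trifluoromethyl group. C1 is the methylene carbon of a second ethyl group on C4, with a methyl group and two hydrogens on it, and H1 is one of those hydrogens. H1 passes from C1 to O9: H1-C1 breaks and H1-O9 forms. C4-S2 breaks as well, which parts the sulfur fragment from the carbon skeleton. C1-C4 rises to a double bond. S2 and O9 stay bonded, drawn with a double bond on the left and a single bond on the right. Two molecules come out of the one. One is the alkene, with C1 bearing the methyl group and one hydrogen, and C4 bearing the ethyl group and the methylene carbon of the ketone chain; the ethyl and methyl groups are drawn on opposite sides of the double bond. The other is methanesulfenic acid, in which S2 holds the methyl group and O9, and O9 holds the former H1. As its zero a barrier has the reactant at its lowest located minimum; every structure stays as optimised in the gas phase; a solvent model changes the energy alone; the barriers told here are electronic energies, all at B3LYP-D3(BJ)/def2-SVP. This step's barrier is 27.1 kcal/mol in a conductor-like polarizable continuum model of acetonitrile and 26.5 kcal/mol in the SMD (solvation model based on density) continuum model of acetonitrile, a shift of -0.6 kcal/mol with the change of model. Among the steps counted for the class, 96 in all, the barrier shifts by a median of -0.8 kcal/mol, in eight of ten steps by -1.0 kcal/mol to -0.4 kcal/mol; this step, itself counted, lies within that span. As for a further step of this class, its barrier in the conductor-like model of acetonitrile less 0.8 kcal/mol stands for the one in the SMD model of acetonitrile, in most cases within 0.4 kcal/mol (so far does the span reach from its median); such a margin leaves each model's own error aside. This step's barrier by the rule is 27.1 kcal/mol less 0.8 kcal/mol, which is 26.3 kcal/mol; in the SMD model of acetonitrile the calculation finds 26.5 kcal/mol, and that leaves 0.2 kcal/mol, inside the margin; without the 0.8 kcal/mol of the rule the gap is 0.6 kcal/mol.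

How often such an estimate holds was counted on some computed cases of the class; for further cases it may hold less often.

On the same geometries the more reliable ωB97M-V/def2-TZVP puts this step's gas-phase barrier 11.5 kcal/mol higher than B3LYP-D3(BJ)/def2-SVP does.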